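Let us stand at the reactant end of the path, where every bond is still as drawn. Take the whole step in one line: `C[Si](C)(C)/[CH:3]=[CH:9]/[O:8][CH2:4]/[CH:7]=[CH:5]\C>>C[Si](C)(C)[C@@H:3]([C@@H:5](C)[CH:7]=[CH2:4])[CH:9]=[O:8]`. The step drawn here, read from left to right, is a Claisen-type [3,3]-sigmatropic rearrangement of an allyl vinyl or allyl aryl ether, sulfide or amine.

What do you have on the left? One open-chain molecule, and you can read it atom by atom. A trimethylsilyl group sits on C3. C3 is doubly bonded to C9, and C9 is singly bonded to O8. O8 is bonded to the methylene carbon C4, and C4 to C7. C7 is doubly bonded to C5, and C5 carries a methyl group. That gives you a chain of six atoms running from C3 to C5, and these six are the reacting atoms.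

And on the right? An aldehyde. C9 is now the carbonyl carbon, doubly bonded to O8 and singly bonded to C3. C3 bears the trimethylsilyl group, one hydrogen, C9 and C5. C5 bears the methyl group, one hydrogen and C7, and C7 with C4 makes up a vinyl group, with C4 as its terminal methylene. Both C3 and C5 are drawn as stereocentres, and they stand side by side.

Which bonds change? Compare the two drawings. C3-C5 forms, joining the two ends of the chain. O8-C4 breaks, and that is the carbon-oxygen bond of the allyl side. So one bond forms and one breaks. Four more change their order: C9-O8 rises to a double bond, C4-C7 rises to a double bond, C3-C9 drops to a single bond, and C7-C5 drops to a single bond.

What do the reacting atoms carry? Look at the two ends of the new bond: C3 has the trimethylsilyl group and C5 has the methyl group. C9 and C7 each have one hydrogen, C4 has two, and O8 has none.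

What shape do these atoms take on the way? At the saddle point they form a ring of six atoms, a chair.

How high is that saddle point, and where on the path does it lie?

Counted from the minimum at the reactant end of the path, the energies are electronic, at B3LYP-D3(BJ)/def2-SVP in the gas phase; how far a bond has come is measured by the share made of its change in Wiberg bond order from end to end of the path. The step has a barrier of 27.0 kcal/mol and a reaction energy of -14.4 kcal/mol. The saddle point in numbers: C3-C5 2.41 Å (bond order 0.29) and O8-C4 1.98 Å (bond order 0.39). The 2,117 steps of its class, computed alike, have a median of 44% for how far the two forming and breaking bonds have come at the saddle point, and eight of ten lie between 37% and 54%; here it is 44% on the mean: this step lies inside that span. These steps split at their median reaction energy, -16.3 kcal/mol: the more downhill half has its saddle points at a median of 41%, the other half at 46%: in this class the bonds have come less far at the saddle points of the more downhill steps; this step is of the less downhill half. Three classes, computed alike and ordered by their median reaction energies, each with that median and, behind it, the median of how far the bonds have come at its saddle points: a 1,3-dipolar cycloaddition of an azomethine ylide to an alkene, 258 steps: -43.0 kcal/mol, 27%; this step's class, 2,117 steps: -16.3 kcal/mol, 44%; a 1,5-shift of an acyl group between the two oxygens of an enol ester of a 1,3-dicarbonyl compound, 73 steps: +0.3 kcal/mol, 50%. In this step's class the bonds have come within 10 points of the class's median in eight of ten or more of the steps: so much to allow for on a next step of the class; less far the more downhill that next step is.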